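`O=c1o[cH:7][cH:8][cH:3][cH:4]1.C/[CH:5]=[CH:1]/Br`

Two bonds have to be made here, C4-C5 and C7-C1, and you read them off the reaction as drawn: `O=c1o[cH:7][cH:8][cH:3][cH:4]1.C/[CH:5]=[CH:1]/Br>>C[C@@H:5]1[C@@H:4]2C(=O)O[C@@H:7]([CH:8]=[CH:3]2)[C@H:1]1Br`. Nothing is drawn as breaking outright. What else changes, then? C3-C8 rises to a double bond, while C4-C3 drops to a single bond, C8-C7 drops to a single bond and C5-C1 drops to a single bond. Check the ends for yourself: C5 carries the methyl group, C1 carries the bromine, C7 is bonded to the ring oxygen, and C4 is bonded to the carbonyl carbon.

As drawn, from left to right, this step is a Diels-Alder reaction of a 2-pyrone with an alkene.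

Now to today's question: how high is the barrier of this step? Which kind of energy do you quote, and where do you start counting? Take the plain convention to begin with: unless something else is named, an energy here is an electronic energy at ωB97M-V/def2-TZVP on geometries from B3LYP-D3(BJ)/def2-SVP in the gas phase, and a barrier is counted from the separated molecules. On that footing, the calculation has a 21.8 kcal/mol barrier above the separated molecules, in electronic energy at ωB97M-V/def2-TZVP//B3LYP-D3(BJ)/def2-SVP in the gas phase.

Now climb the ladder of energies, one rung at a time. The first rung is a 23.3 kcal/mol barrier above the separated molecules, in electronic energy with zero-point energy at ωB97M-V/def2-TZVP//B3LYP-D3(BJ)/def2-SVP in the gas phase. The next rung is a 22.5 kcal/mol barrier above the separated molecules, in enthalpy at ωB97M-V/def2-TZVP//B3LYP-D3(BJ)/def2-SVP in the gas phase.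

What is a free energy of activation? It is the quantity that enters a rate expression, the cost of reaching the transition state once thermal motion at a given temperature is counted in. For this step you get a 36.8 kcal/mol barrier above the separated molecules, in free energy (harmonic, 1 atm) at ωB97M-V/def2-TZVP//B3LYP-D3(BJ)/def2-SVP in the gas phase. Treat the low modes differently and you have a 37.1 kcal/mol barrier above the separated molecules, in free energy (low modes after Grimme, 1 atm) at ωB97M-V/def2-TZVP//B3LYP-D3(BJ)/def2-SVP in the gas phase. Change the standard state and the harmonic treatment gives a 34.9 kcal/mol barrier above the separated molecules, in free energy (harmonic, 1 M) at ωB97M-V/def2-TZVP//B3LYP-D3(BJ)/def2-SVP in the gas phase. The low-mode treatment then gives a 35.2 kcal/mol barrier above the separated molecules, in free energy (low modes after Grimme, 1 M) at ωB97M-V/def2-TZVP//B3LYP-D3(BJ)/def2-SVP in the gas phase.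

Up to here, every count began at the separated molecules. Yet the two partners can also form a complex, and you may start from that instead. Begin there and the calculation has a 28.3 kcal/mol barrier above the complex of the two partners, in electronic energy at ωB97M-V/def2-TZVP//B3LYP-D3(BJ)/def2-SVP in the gas phase. From the same complex, the step shows a 32.0 kcal/mol barrier above the complex of the two partners, in free energy (harmonic, 1 atm) at ωB97M-V/def2-TZVP//B3LYP-D3(BJ)/def2-SVP in the gas phase.

How far apart do the two zeros lie? Counted from the complex of the two partners the barrier in electronic energy at B3LYP-D3(BJ)/def2-SVP in the gas phase is 8.4 kcal/mol higher than counted from the separated molecules. One caution: in a basis of this size each partner borrows the other's basis functions once the two are close, which lowers the complex and the transition state by a few kcal/mol against the separated molecules (basis-set superposition).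

Where does the step lead? The step has a reaction energy of -18.3 kcal/mol between the minima at the two ends of the path, in electronic energy at B3LYP-D3(BJ)/def2-SVP in the gas phase. The same step shows a reaction energy of -25.0 kcal/mol between the minima at the two ends of the path, in electronic energy at ωB97M-V/def2-TZVP//B3LYP-D3(BJ)/def2-SVP in the gas phase.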